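`[Pd+:6]<-1<-2(<-[P:5](C)(CC[P:4]1(C)C)C)(<-[CH:3](C(=O)OC)=[CH2:1]2)[c:2]1c(F)cc(-c2nc(C)cc(n2)NC[C@H](CO)O)cc1`

Next to Pd6 sit P4 and P5, the aryl carbon C2, and the alkene carbons C1 and C3, of which C3 carries a methyl ester. The step reads `[Pd+:6]<-1<-2(<-[P:5](C)(CC[P:4]1(C)C)C)(<-[CH:3](C(=O)OC)=[CH2:1]2)[c:2]1c(F)cc(-c2nc(C)cc(n2)NC[C@H](CO)O)cc1>>[Pd+:6]<-12<-3(<-[P:5](C)(C)CC[P:4]3(C)C)<-[c:2]3(c(cc(c[cH]13)-c1nc(NC[C@H](CO)O)cc(n1)C)F)[CH2:1][C@H:3]2C(=O)OC`. The ligands on Pd6 at the start include bis(dimethylphosphino)ethane. With Pd6, the phosphorus atoms and their ethane bridge form a five-membered ring. The aryl ring carries a fluorine on a carbon bonded to C2 and, para to C2, a pyrimidine bearing a methyl group and an amino chain that ends in a diol. A neural network potential named OrbMol v2 produced both energies and geometries. As drawn, C2-C1 forms, Pd6-C1 breaks and Pd6-C2 loosens. The change drawn is an insertion of an alkene into a bond between cationic palladium and an aryl carbon. In the end structure C1 is a methylene between C2 and C3, and C3 holds both the ester and Pd6. At the start C2 stands across Pd6 from P4, at the end C3 from P5; rearranged forms were not computed. The alkene starts in the plane of the other ligands, so no turn from an upright form is in the barrier. The whole holds a single positive charge in all, with no counterion.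

The forecaster was given the drawing, the kind of step, the method and a note on the starting form, but no number. The forecaster read the compact methyl-bearing diphosphine as a strong donor that held the cation in a rigid square, with a bite tight enough to leave the aryl room to swing toward the alkene. It reckoned that the missing rotation cost took some height off the barrier. It judged that the aryl migrated to the unsubstituted terminus C1 and left the metal on C3 beside the ester, the orientation favoured electronically because the acceptor polarised C1 as the electrophilic end. The ortho fluorine, it reasoned, strengthened the Pd6-C2 bond and made the aryl a weaker nucleophile, the remote pyrimidine withdrew mildly as well, and both pushed the barrier up a little, while the pi system of the aryl assisted migration. It called the step clearly downhill, a pi bond and a metal-aryl bond being traded for a carbon-carbon sigma bond and a metal-alkyl bond, with the side-on arene contact filling the vacant site despite some weakening by the fluorine. It pictured the saddle as fairly early, the aryl keeping contact through its ipso carbon and the Pd6-C2 bond only moderately stretched.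

The geometry comes first. C2-C1 runs from 2.64 Å in the first minimum to 2.05 Å at the transition state and to 1.52 Å in the second minimum. On C2-C1 at the transition state the forecaster gave 2.00 Å, which is 0.05 Å too short. In the first minimum Pd6-C2 is 2.07 Å, at the transition state 2.12 Å. On Pd6-C2 at the saddle the forecaster gave 2.13 Å, which is 0.01 Å too long. Pd6-C1 stands at 2.34 Å in the transition structure, against 2.35 Å in the first minimum and 2.74 Å in the second minimum. At the transition state Pd6-C3 is 2.14 Å, in the second minimum 2.09 Å. C3-C1 passes from 1.36 Å in the first minimum to 1.42 Å in the transition state and to 1.53 Å in the second minimum. In the first minimum Pd6-P4 is 2.37 Å, at the transition state 2.30 Å, in the second minimum 2.25 Å. Pd6-P5 runs from 2.25 Å in the first minimum to 2.29 Å at the transition state and to 2.36 Å in the second minimum. The ring that moved stays on Pd6 at the end, side-on through C2 and its neighbour.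

OrbMol v2 approximates ωB97M-V/def2-TZVPD, and a small network trained at this level on similar steps corrected the electronic energies. The energies come next. Counting starts at the first minimum, with gas-phase electronic energy, unless noted. The path passes through a saddle point 6.5 kcal/mol above the start in electronic energy. The barrier belongs to a single starting conformer. The guess for the barrier in electronic energy, 14.0 kcal/mol, lay 7.5 kcal/mol too high. The step has a free energy barrier of 6.7 kcal/mol at 298 K and one atmosphere (Grimme's treatment of low modes). The correction enters the electronic energy only, and the thermal terms are the potential's own. The step ends 19.5 kcal/mol below its start in electronic energy. The guess for end minus start in electronic energy, -17.0 kcal/mol, proved 2.5 kcal/mol too high. The free energy of the step at 298 K comes to -17.5 kcal/mol. The other steps of the cycle were not calculated.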